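A: Take the step as drawn, `C[C:9](=[O:5])/[CH:8]=[CH:6]\[O:1][SiH:2](C)C>>C/[C:9]([O:5][SiH:2](C)C)=[CH:8]/[CH:6]=[O:1]`. On the left, Si2 carries one hydrogen and two methyl groups and is bonded to O1, O1 sits on C6, and C9 carries a methyl group and the carbonyl oxygen O5.

B: What links the two oxygens?

A: A chain of three carbons: C9 is bonded to C8, and C8 is joined to C6 by a double bond. On the right, Si2 sits on O5.

B: Which bonds have to change?

A: O5-Si2 forms and O1-Si2 breaks. C9-C8 rises to a double bond, C6-O1 rises to a double bond, O5-C9 drops to a single bond and C8-C6 drops to a single bond.

A: The step drawn here, read from left to right, is a 1,5-shift of a silyl group between the two oxygens of a silyl enol ether of a 1,3-dicarbonyl compound.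

B: Where was the path located?

A: The saddle point and the minima on both sides were optimised at B3LYP-D3(BJ)/def2-SVP. Every other level is a single point on those geometries.

B: How high is the barrier, what separates the two ends, and how far do those numbers differ from level to level?

A: Unless something else is named, an energy here is an electronic energy at B3LYP-D3(BJ)/def2-SVP in the gas phase, and a barrier is counted from the minimum at the reactant end of the path. The calculation gives a 7.8 kcal/mol barrier in electronic energy above the minimum at the reactant end of the path at B3LYP-D3(BJ)/def2-SVP in the gas phase. For the step as a whole it has a reaction energy of 0.0 kcal/mol in electronic energy between the minima at the two ends of the path at B3LYP-D3(BJ)/def2-SVP in the gas phase.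

B: Which single point comes next?

A: Start with ωB97X-D/def2-SVP, which uses the basis set of the geometry's own level. That single point yields an 8.3 kcal/mol barrier in electronic energy above the minimum at the reactant end of the path at ωB97X-D/def2-SVP//B3LYP-D3(BJ)/def2-SVP in the gas phase. Beside it stands a reaction energy of 0.5 kcal/mol in electronic energy between the minima at the two ends of the path at ωB97X-D/def2-SVP//B3LYP-D3(BJ)/def2-SVP in the gas phase. In electronic energy in the gas phase, the change from B3LYP-D3(BJ)/def2-SVP to ωB97X-D/def2-SVP//B3LYP-D3(BJ)/def2-SVP moves the barrier, counted from the minimum at the reactant end of the path, by 0.5 kcal/mol, which counts as about the same.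

B: And ωB97X-D/6-311+G(d,p), with another basis set?

A: Here the computed step has a 10.0 kcal/mol barrier in electronic energy above the minimum at the reactant end of the path at ωB97X-D/6-311+G(d,p)//B3LYP-D3(BJ)/def2-SVP in the gas phase. Its two ends are separated by a reaction energy of 0.8 kcal/mol in electronic energy between the minima at the two ends of the path at ωB97X-D/6-311+G(d,p)//B3LYP-D3(BJ)/def2-SVP in the gas phase. In electronic energy in the gas phase, the change from B3LYP-D3(BJ)/def2-SVP to ωB97X-D/6-311+G(d,p)//B3LYP-D3(BJ)/def2-SVP raises the barrier, counted from the minimum at the reactant end of the path, by 2.2 kcal/mol.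

B: And ωB97M-V/def2-TZVP, with a further functional and a further basis set?

A: On those geometries the step has a 7.9 kcal/mol barrier in electronic energy above the minimum at the reactant end of the path at ωB97M-V/def2-TZVP//B3LYP-D3(BJ)/def2-SVP in the gas phase. The two ends are separated by a reaction energy of 0.9 kcal/mol in electronic energy between the minima at the two ends of the path at ωB97M-V/def2-TZVP//B3LYP-D3(BJ)/def2-SVP in the gas phase. In electronic energy in the gas phase, the change from B3LYP-D3(BJ)/def2-SVP to ωB97M-V/def2-TZVP//B3LYP-D3(BJ)/def2-SVP moves the barrier, counted from the minimum at the reactant end of the path, by 0.0 kcal/mol, which counts as about the same.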